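`O[C@@H]1[CH2:9][O:7][C@@H:8]1[CH3:4]`

Student: If I quote a barrier for this methane loss from the oxetane, how much does the number depend on the level I name?

Tutor: Start with the ring of atoms in which the bonds change. At the saddle point the reacting atoms form a ring of five: C4, C8, O7, C9 and H9. You can trace it on the labelled reactant `O[C@@H]1[CH2:9][O:7][C@@H:8]1[CH3:4]`. C4 is the methyl carbon, and it hangs on the ring carbon C8. C8 is joined to the ring oxygen O7, and O7 to the methylene carbon C9, which carries H9. Now read the products, `OC1[CH:9]=[O+:7][CH-:8]1` and `[CH4:4]`. The methyl group leaves as methane, so C4-C8 breaks. The hydrogen it takes along comes from the other side of the oxygen, so C9-H9 breaks and C4-H9 forms. What stays is a four-membered ring drawn with a positive formal charge on O7 and a negative one on C8.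

That is the step. Before any energy appears, the convention: the level is B3LYP-D3(BJ)/def2-SVP in the gas phase and the energies are given in electronic energy, unless something else is named; a barrier is counted from the minimum at the reactant end of the path. The saddle point and the minima on both sides of it were optimised there, and each other level enters as a single point on those geometries.

So three questions are open. What happens to the barrier when the dispersion correction is taken off and everything else is kept? What happens on going to the two levels with the triple-zeta basis?

Take the shifts in that order. For the uncorrected level, going from B3LYP-D3(BJ)/def2-SVP to B3LYP/def2-SVP//B3LYP-D3(BJ)/def2-SVP, in electronic energy in the gas phase, moves the barrier, counted from the minimum at the reactant end of the path, by 0.1 kcal/mol, which counts as about the same. Next, going from B3LYP-D3(BJ)/def2-SVP to M06-2X/def2-TZVP//B3LYP-D3(BJ)/def2-SVP, in electronic energy in the gas phase, raises the barrier, counted from the minimum at the reactant end of the path, by 5.7 kcal/mol. And for the third, going from B3LYP-D3(BJ)/def2-SVP to ωB97M-V/def2-TZVP//B3LYP-D3(BJ)/def2-SVP, in electronic energy in the gas phase, raises the barrier, counted from the minimum at the reactant end of the path, by 5.3 kcal/mol.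

Now the heights themselves, in the same order. The calculation gives a barrier of 95.3 kcal/mol in electronic energy above the minimum at the reactant end of the path at B3LYP-D3(BJ)/def2-SVP in the gas phase as the starting value. With the correction removed it gives a barrier of 95.4 kcal/mol in electronic energy above the minimum at the reactant end of the path at B3LYP/def2-SVP//B3LYP-D3(BJ)/def2-SVP in the gas phase. Then comes a barrier of 100.9 kcal/mol in electronic energy above the minimum at the reactant end of the path at M06-2X/def2-TZVP//B3LYP-D3(BJ)/def2-SVP in the gas phase. The remaining single point yields a barrier of 100.6 kcal/mol in electronic energy above the minimum at the reactant end of the path at ωB97M-V/def2-TZVP//B3LYP-D3(BJ)/def2-SVP in the gas phase.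

You also asked, in effect, where the path ends, so here are the reaction energies, again level by level. The calculation gives a reaction energy in electronic energy between the minima at the two ends of the path at B3LYP-D3(BJ)/def2-SVP in the gas phase that comes to 78.3 kcal/mol. The second entry is a reaction energy in electronic energy between the minima at the two ends of the path at B3LYP/def2-SVP//B3LYP-D3(BJ)/def2-SVP in the gas phase that comes to 77.3 kcal/mol. After it stands a reaction energy in electronic energy between the minima at the two ends of the path at M06-2X/def2-TZVP//B3LYP-D3(BJ)/def2-SVP in the gas phase that comes to 83.3 kcal/mol. The series closes with a reaction energy in electronic energy between the minima at the two ends of the path at ωB97M-V/def2-TZVP//B3LYP-D3(BJ)/def2-SVP in the gas phase that comes to 83.4 kcal/mol.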